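Take the groups on the reacting atoms as you read them in the whole step: `C[N+:2]([B-:8](F)(F)[CH2:5][C:3](c1ccccc1Cl)=[CH2:1])=[CH2:7]>>C[N:2]([B:8](F)F)[CH2:7][CH2:1][C:3](c1ccccc1Cl)=[CH2:5]`. The step drawn here, read from left to right, is a transfer of the allyl group from boron to the imine carbon within the adduct of an allylborane with an imine, over a ring of six, giving an aminoborane. What sits on boron? B8 carries two fluorines, the nitrogen N2 and the methylene carbon C5, and it bears the formal negative charge. What sits on nitrogen? N2 carries a methyl group and B8, is double-bonded to the methylene end C7, and bears the formal positive charge. What stands next to C5? That is C3, an alkene carbon carrying a chlorophenyl group, with the chlorine ortho to the point of attachment. The double bond of C3 runs to a second methylene end, C1. C1 and C7 each carry two hydrogens.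

Which bonds change? C1-C7 forms, a new carbon-carbon bond between the two methylene ends. C5-B8 breaks. C3-C5 rises to a double bond, C1-C3 drops to a single bond, and N2-C7 drops to a single bond. At the saddle point, the calculation has N2, B8, C5, C3, C1 and C7 in a ring of six atoms, with the shape of a boat. What is new in the product? C1 and C7 are now methylene carbons in a chain running from N2 to C3, C5 is the methylene end of the alkene, and B8 holds the two fluorines and N2, with the formal charges gone from boron and nitrogen.

Gas phase, electronic energies, barriers from the reactant at its lowest located minimum; the geometries come from B3LYP-D3(BJ)/def2-SVP. Between B3LYP-D3(BJ)/def2-SVP and B3LYP-D3(BJ)/def2-TZVP this step's barrier moves by +1.2 kcal/mol: from 15.1 kcal/mol to 16.3 kcal/mol. The class's own record, 192 steps computed alike: a median move of +1.4 kcal/mol, eight of ten from +1.0 kcal/mol to +1.9 kcal/mol: this step lies inside that span. For a next step computed alike, put the B3LYP-D3(BJ)/def2-TZVP barrier at the B3LYP-D3(BJ)/def2-SVP barrier plus the class's median, allowance 0.5 kcal/mol: of the steps counted, eight of ten or more bear that out. With nothing added this step's barriers at B3LYP-D3(BJ)/def2-SVP and at B3LYP-D3(BJ)/def2-TZVP lie 1.2 kcal/mol apart; the sum with the median is 16.5 kcal/mol, 0.2 kcal/mol the distance left: within the allowance. This step is itself among the 192 steps counted.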